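Question: for the ring closure `N[C:3](=[O:8])/[C:1](N)=[CH:5]/O>>N[C:3]1=[C:1](N)[C@@H:5](O)[O:8]1`, how far does the computed barrier differ from one level of theory to another when the structures stay those of a single optimisation?

Start with the structures as drawn. The reactant `N[C:3](=[O:8])/[C:1](N)=[CH:5]/O` is an open chain. C3 is the carbon of a primary amide: it carries an amino group and the doubly bonded oxygen O8. C3 is joined to C1, which bears a second amino group and is doubly bonded to C5. C5 carries a hydrogen and a hydroxyl group. In the product `N[C:3]1=[C:1](N)[C@@H:5](O)[O:8]1` the oxygen O8 is bonded to C5, so a ring of four atoms has closed, made of C3, C1, C5 and O8.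

Reading the two drawings side by side gives the list of changes. C5-O8 forms. C1-C5 drops to a single bond. C3-C1 rises to a double bond. C3-O8 drops to a single bond. No atom leaves and no hydrogen moves; both amino groups and the hydroxyl group stay where they were. C5, now bonded to four different neighbours, is a stereocentre in the product. At the saddle point the reacting atoms form a ring of four atoms.

The saddle point and the minima on both sides of it were optimised at B3LYP-D3(BJ)/def2-SVP in the gas phase; every other level enters as a single point on those structures. Two things are open. What does going from the geometry's own level to each other level do to the barrier? And how high is the barrier at each of them?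

A convention comes before any energy: energies are given in electronic energy at B3LYP-D3(BJ)/def2-SVP in the gas phase, unless something else is named, and a barrier is counted from the minimum at the reactant end of the path.

The shifts are taken in the order of the level names, beginning with the level that shares the basis set of the optimisation. Set against B3LYP-D3(BJ)/def2-SVP, B3LYP/def2-SVP//B3LYP-D3(BJ)/def2-SVP moves the barrier, counted from the minimum at the reactant end of the path, by 0.7 kcal/mol, which counts as about the same, both in electronic energy in the gas phase. Next is the first of the two levels with the other basis set. Set against B3LYP-D3(BJ)/def2-SVP, M06-2X/def2-TZVP//B3LYP-D3(BJ)/def2-SVP raises the barrier, counted from the minimum at the reactant end of the path, by 1.2 kcal/mol, both in electronic energy in the gas phase. The remaining level closes the list. Set against B3LYP-D3(BJ)/def2-SVP, ωB97M-V/def2-TZVP//B3LYP-D3(BJ)/def2-SVP lowers the barrier, counted from the minimum at the reactant end of the path, by 1.3 kcal/mol, both in electronic energy in the gas phase.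

Now the heights themselves, for the closure of O8 onto C5: the barrier in electronic energy above the minimum at the reactant end of the path in the gas phase, always with the saddle point and the minima on both sides as optimised at B3LYP-D3(BJ)/def2-SVP, comes to 48.5 kcal/mol at B3LYP-D3(BJ)/def2-SVP, 47.8 kcal/mol at B3LYP/def2-SVP, 49.6 kcal/mol at M06-2X/def2-TZVP and 47.2 kcal/mol at ωB97M-V/def2-TZVP.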